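`C[Si-:1](C)[S@H+:2]CCC(F)(F)F`

Two methyl groups sit on the silicon Si1, and a chain of two methylene units ending in a trifluoromethyl group sits on the sulfur S2, with Si1 and S2 bonded to each other, in the step as drawn: `C[Si-:1](C)[S@H+:2]CCC(F)(F)F>>C[SiH:1](C)[S:2]CCC(F)(F)F`.

The step drawn here, read from left to right, is a shift of a hydrogen from sulfur to silicon in the Lewis adduct of a silylene with a single thiol molecule, the second half of the insertion into the S-H bond, computed in the gas phase.

On the left, in `C[Si-:1](C)[SH+:2]CCC(F)(F)F`, Si1 is joined to the two methyl groups and to S2, and it bears a negative formal charge. S2 is joined to Si1, to H2 and to the methylene end of the chain, and it bears a positive formal charge. H2 is the one hydrogen on either reacting atom, and it stands on S2. On the right, in `C[SiH:1](C)[S:2]CCC(F)(F)F`, Si1 is joined to the two methyl groups, to S2 and to the former H2. S2 is joined to Si1 and to the chain, and neither atom bears a formal charge. As drawn, S2-H2 breaks and Si1-H2 forms. H2 passes from S2 to Si1. The atom that H2 leaves and the atom that takes it are direct neighbours.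

Every barrier here is an electronic energy at B3LYP-D3(BJ)/def2-SVP; the geometries are those optimised in the gas phase, and a solvent model enters by single-point energies on them; the zero of every barrier is the reactant at its lowest located minimum. For this step the calculation gives a barrier of 10.6 kcal/mol in the gas phase and of 13.3 kcal/mol in a conductor-like polarizable continuum model of acetonitrile: a change of +2.7 kcal/mol. In the class as counted, 141 steps, this change of medium moves the barrier by +3.7 kcal/mol in the median; +2.8 kcal/mol to +4.6 kcal/mol covers eight of ten steps; this step, itself not counted, lies below that span. As for a further step of this class, to get the barrier in the conductor-like model of acetonitrile, add 3.7 kcal/mol to the one in the gas phase; the margin that goes with the estimate is 0.9 kcal/mol, the farthest that the span runs from its median; the margin tells how well the one medium's barrier can stand in for the other's, nothing on the continuum model's accuracy. On the present step 10.6 kcal/mol plus 3.7 kcal/mol comes out at 14.3 kcal/mol, while the conductor-like model of acetonitrile gives 13.3 kcal/mol; the gap, 1.0 kcal/mol, lies outside the margin; the barrier in the gas phase, left as it is, lies 2.7 kcal/mol from the value computed in the conductor-like model of acetonitrile.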